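Start with the groups that sit on the reacting atoms in `C[N:7]=[N+:6]=[N-:3].C[C:8](C)=[CH2:4]>>C[N:7]1[N:6]=[N:3][CH2:4][C:8]1(C)C`. The step drawn here, read from left to right, is a 1,3-dipolar cycloaddition of an azide to an alkene.

The azide partner is methyl azide, a chain of three nitrogens with a methyl group at one end. That methyl group sits on N7. N6, in the middle of the chain, carries a formal plus charge. N3, at the open end of the chain, carries a formal minus charge and bears no substituent. The alkene partner is isobutene, and its double bond joins C8 and C4. C8 carries two methyl groups and no hydrogen, while C4 is a methylene end with two hydrogens.

Two bonds form in this step. N7-C8 forms between the nitrogen with the methyl group and the carbon with two methyl groups. N3-C4 forms between the open end of the azide and the methylene end of the alkene. Each end of the azide and each carbon of the alkene takes one new bond, and N6 takes none. N7-N6 drops to a single bond, and C8-C4 drops to a single bond. Between N6 and N3, a double bond is drawn on both sides of the arrow.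

What is new in the product is a five-membered ring of three nitrogens and two carbons, drawn with no formal charge on any atom. In that ring, N7 bears its methyl group, C8 bears its two methyl groups, and C4 is a methylene group bonded to N3.

Counted from the separated molecules: electronic energies, gas phase, geometries from B3LYP-D3(BJ)/def2-SVP throughout. This step's barrier reads 23.4 kcal/mol at M06-2X/def2-TZVP and 21.1 kcal/mol at ωB97M-V/def2-TZVP, a move by -2.3 kcal/mol. Its class, 443 steps computed alike, has a median of -2.4 kcal/mol for that change, with eight of ten from -2.7 kcal/mol to -1.9 kcal/mol: this step lies inside that span. The barrier at M06-2X/def2-TZVP with the class's median added came within 0.5 kcal/mol of the barrier at ωB97M-V/def2-TZVP in eight of ten or more of these steps: allow for as much on a next step of the class. For this step too the sum came within the allowance: 21.0 kcal/mol, 0.1 kcal/mol from its barrier at ωB97M-V/def2-TZVP.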